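Let us start with what sits on the reacting atoms. In `CC(=O)[CH:1]=[N+:8]=[N-:9]`, C1 carries an acetyl group and one hydrogen, and it is bonded to N8, which is bonded to N9. In `C/[CH:7]=[N:4]/c1ccc(Cl)cc1`, C7 carries a methyl group and one hydrogen, and N4 carries a para-chlorophenyl ring. The step we have on the board is `CC(=O)[CH:1]=[N+:8]=[N-:9].C/[CH:7]=[N:4]/c1ccc(Cl)cc1>>CC(=O)[C@H:1]1[N:8]=[N:9][N:4](c2ccc(Cl)cc2)[C@H:7]1C`.

As drawn, from left to right, this step is a 1,3-dipolar cycloaddition of a diazo compound to an imine.

Reading the two sides, we see that C1-C7 forms and N9-N4 forms. C1-N8 drops to a single bond, and so does C7-N4. C1, N8, N9, N4 and C7 make up the five-membered ring of the drawn product. At the saddle point, the reacting atoms form a ring of five atoms, and the carbonyl group on C1 is s-trans.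

We take the saddle point and the minima on both sides as optimised at B3LYP-D3(BJ)/def2-SVP. How high is that saddle point, and how far does the number differ from one level to the next? What happens to the reaction energy?

The level is B3LYP-D3(BJ)/def2-SVP in the gas phase, the energies are given in electronic energy and a barrier is counted from the separated molecules, unless something else is named. The calculation places the saddle point at an 18.7 kcal/mol barrier above the separated molecules, in electronic energy at B3LYP-D3(BJ)/def2-SVP in the gas phase. For the whole step, we have a -18.3 kcal/mol reaction energy between the separate, relaxed molecules of the two sides, in electronic energy at B3LYP-D3(BJ)/def2-SVP in the gas phase.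

Each of the next levels is a single point on those structures. We begin by exchanging the basis set, which brings us to a 17.3 kcal/mol barrier above the separated molecules, in electronic energy at B3LYP-D3(BJ)/6-31G(d)//B3LYP-D3(BJ)/def2-SVP in the gas phase. The step itself comes to a -18.1 kcal/mol reaction energy between the separate, relaxed molecules of the two sides, in electronic energy at B3LYP-D3(BJ)/6-31G(d)//B3LYP-D3(BJ)/def2-SVP in the gas phase. Set against B3LYP-D3(BJ)/def2-SVP, B3LYP-D3(BJ)/6-31G(d)//B3LYP-D3(BJ)/def2-SVP lowers the barrier, counted from the separated molecules, by 1.4 kcal/mol; both barriers are in electronic energy in the gas phase.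

Now we return to the original basis set and exchange the functional. This gives a 17.4 kcal/mol barrier above the separated molecules, in electronic energy at PBE0-D3(BJ)/def2-SVP//B3LYP-D3(BJ)/def2-SVP in the gas phase. For the step, we now write down a -26.9 kcal/mol reaction energy between the separate, relaxed molecules of the two sides, in electronic energy at PBE0-D3(BJ)/def2-SVP//B3LYP-D3(BJ)/def2-SVP in the gas phase. Set against B3LYP-D3(BJ)/def2-SVP, PBE0-D3(BJ)/def2-SVP//B3LYP-D3(BJ)/def2-SVP lowers the barrier, counted from the separated molecules, by 1.3 kcal/mol; both barriers are in electronic energy in the gas phase.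

Finally, we exchange both functional and basis set, and the board gets a 21.8 kcal/mol barrier above the separated molecules, in electronic energy at ωB97M-V/def2-TZVP//B3LYP-D3(BJ)/def2-SVP in the gas phase. Beside it goes a -20.4 kcal/mol reaction energy between the separate, relaxed molecules of the two sides, in electronic energy at ωB97M-V/def2-TZVP//B3LYP-D3(BJ)/def2-SVP in the gas phase. Set against B3LYP-D3(BJ)/def2-SVP, ωB97M-V/def2-TZVP//B3LYP-D3(BJ)/def2-SVP raises the barrier, counted from the separated molecules, by 3.1 kcal/mol; both barriers are in electronic energy in the gas phase.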